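Which bonds have to be made and broken in `Br[c:8]1o[cH:7][cH:5][cH:6]1.N#C[C:2]#[CH:3]>>N#C[C:2]1=[CH:3][C@H:7]2O[C@:8]1(Br)[CH:6]=[CH:5]2`?

As drawn, from left to right, this step is a Diels-Alder reaction with an alkyne as the dienophile.

Two bonds form, C8-C2 and C7-C3, one at each end of the alkyne. No connection between two atoms is gone on the product side.

What are the molecules on the left? The first is a furan, a five-membered ring whose oxygen is bonded to C8 and C7, with C6 and C5 completing the ring. The second is an open-chain alkyne with its triple bond between C2 and C3.

Which of the existing bonds are drawn differently on the right? C8-C6 drops to a single bond, and C5-C7 drops to a single bond. C6-C5 rises to a double bond. C2-C3, triple in the alkyne, is drawn double in the product.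

What is the molecule on the right? It is a bicycle: C8, C2, C3, C7, C5 and C6 make a six-membered carbon ring, and the oxygen bridges C7 and C8.

What sits at the four atoms that gain a bond? C8 bears bromine and the oxygen, C7 bears a hydrogen and the same oxygen, C2 bears the cyano group, and C3 bears a hydrogen.

Reaction energies are differences between the separate, relaxed molecules of the two sides; the geometries come from B3LYP-D3(BJ)/def2-SVP and stay the same at both levels; the comparison is of electronic energies in the gas phase. This step's reaction energy reads -14.0 kcal/mol at M06-2X/def2-TZVP and -19.1 kcal/mol at ωB97M-V/def2-TZVP, a shift of -5.1 kcal/mol. Over 121 counted steps of this class, the median shift is -4.1 kcal/mol, with eight of ten between -5.1 kcal/mol and -3.3 kcal/mol; among those counted, this step lies at the lower end of that span. On a further step of the class, the class's rule gives its reaction energy at ωB97M-V/def2-TZVP as the one at M06-2X/def2-TZVP less 4.1 kcal/mol, usually to within 1.0 kcal/mol, as far as that span reaches from the median; that margin is on the change of level alone. Worked on this step, -14.0 kcal/mol less 4.1 kcal/mol makes -18.1 kcal/mol; the calculation at ωB97M-V/def2-TZVP has -19.1 kcal/mol, a gap of 1.0 kcal/mol, inside the margin.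

How often such an estimate holds was counted on some computed cases of the class; for further cases it may hold less often.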